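`O=[C:4]([N:7]=[N+:5]=[N-:9])[C:3]1(c2cc(F)cc(F)c2)CC1>>[N:9]#[N:5].O=[C:4]=[N:7][C:3]1(c2cc(F)cc(F)c2)CC1`

`CC(=O)OC[C:3]1([C:4](=O)[N:7]=[N+:5]=[N-:9])CC1>>CC(=O)OC[C:3]1([N:7]=[C:4]=O)CC1.[N:5]#[N:9]`

Taken from left to right as drawn, each of the two reactions is a Curtius rearrangement.

The 3,5-difluorophenyl member and the acetoxymethyl member share a three-membered carbon ring on the left-hand side. One ring carbon, C3, carries the carbonyl carbon C4, and C4 carries the azide chain through N7, with N5 in the middle of the chain and N9 at its end. Each left-hand side is that one molecule, and each right-hand side is two molecules. One of the two is molecular nitrogen, made of N5 and N9. The other is an isocyanate, in which N7 stands on C3 and C4 stands between N7 and the oxygen. For both members, C3-N7 forms, and the left-hand side has no such bond. Two bonds of the left-hand side are gone: C3-C4 breaks, and N7-N5 breaks. C4-N7 rises to a double bond. N5-N9, double on the left-hand side, is triple on the right-hand side. The one group that is changed stands on C3, an atom whose bonds change, on both sides of each reaction. In the 3,5-difluorophenyl member, a phenyl ring is joined to C3 through one of its ring carbons, and its two fluorine atoms lie further off. In the acetoxymethyl member, a methylene carbon is joined to C3, and the acetate oxygen on that carbon lies further off.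

A reaction energy is, for both members, the difference between the separate, relaxed molecules of the two sides, left-hand side subtracted from right-hand side; the structures of reactants and products were optimised once, at B3LYP-D3(BJ)/def2-SVP, and their harmonic frequencies come from that level too; which member has the lower, that is the more negative, reaction energy is said only for differences above 1.0 kcal/mol; neither the level nor the medium changes: each number is a reaction energy at B3LYP-D3(BJ)/def2-SVP in the gas phase; each free energy is that of ideal gases at 1 atm and 298.15 K; two product molecules have more free motion than the one reactant had, and only the free energy counts that gain of entropy.

In electronic energy the reaction energy of the 3,5-difluorophenyl member is -40.6 kcal/mol and that of the acetoxymethyl member -42.5 kcal/mol; the difference comes to 1.9 kcal/mol, and the lower value belongs to the acetoxymethyl member.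

For the reaction energy in free energy the calculation returns -54.7 kcal/mol for the 3,5-difluorophenyl member and -55.7 kcal/mol for the acetoxymethyl member: too close to call, the difference being 1.0 kcal/mol.

On paper, the acetoxymethyl member's reaction forwards and the 3,5-difluorophenyl member's backwards add up to an exchange, whose energy is the acetoxymethyl member's reaction energy less the 3,5-difluorophenyl member's.

On going from electronic energy to free energy the reaction energy of the 3,5-difluorophenyl member shifts by -14.1 kcal/mol, the one of the acetoxymethyl member by -13.2 kcal/mol; with its sign, the difference is -1.9 kcal/mol before and -1.0 kcal/mol after the change, 0.9 kcal/mol apart.

In this class, where 297 pairs of 203 reactions are counted, a pair's difference changes by a median of 0.4 kcal/mol, against 12.7 kcal/mol for a reaction energy alone, both as sizes; in eight pairs out of ten the change is 0.8 kcal/mol or less; 148 pairs can be ranked in electronic energy, and in free energy the ranking is unchanged in 126, reversed in none and lost, as too close, in 22; this pair is one of the pairs counted for the class.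

If a pair is a new one of this class, take the difference in free energy to be its value in electronic energy: within 0.8 kcal/mol of that value eight times out of ten; the lower member stays the lower in 126 of 148 pairs that can be ranked; for a single reaction energy the median shift is 12.7 kcal/mol: at least twice a difference's 0.4 kcal/mol; what is measured is the change of the kind of energy, not the error of the harmonic treatment.

Held against that rule, this pair's difference changes by 0.9 kcal/mol, outside the rule's 0.8 kcal/mol; the ranking that can be given in electronic energy, with the acetoxymethyl member lower, is too close to call in free energy.

How often such an estimate holds was counted on some computed cases of the class; for further cases it may hold less often.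

On the same geometries the more reliable ωB97M-V/def2-TZVP gives electronic reaction energies of -49.8 kcal/mol for the 3,5-difluorophenyl member and -51.5 kcal/mol for the acetoxymethyl member.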